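How high is the barrier of this step, when one and the same saddle point can be quoted as so many different numbers?

Start with the drawing: `CC(C)[C:6]#[N+:3][O-:4].CC[C:5]#[C:7]C>>CC[c:5]1[o:4][n:3][c:6](C(C)C)[c:7]1C`. In the left-hand molecule an isopropyl group sits on C6, and C6 is triple-bonded to N3, which carries a formal plus charge. N3 in turn holds O4, which carries a formal minus charge. In the alkyne an ethyl group sits on C5 and a methyl group on C7. C6-C7 and O4-C5 are the new bonds, so a ring of five atoms closes, and each of the three carbon atoms in that ring keeps its group. The step drawn here, read from left to right, is a 1,3-dipolar cycloaddition of a nitrile oxide to an alkyne.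

Three things are open. How high is the saddle point? Does its height stay put when the kind of energy changes? And from which zero do we count it?

Let us fix a convention: unless something else is named, barriers are counted from the separated molecules and given in electronic energy, in the gas phase, at ωB97M-V/def2-TZVP//B3LYP-D3(BJ)/def2-SVP. On that footing the step has a 16.9 kcal/mol barrier at ωB97M-V/def2-TZVP//B3LYP-D3(BJ)/def2-SVP in the gas phase, in electronic energy, above the separated molecules.

Now go from one kind of energy to the next. Zero-point energy comes in with a 17.8 kcal/mol barrier at ωB97M-V/def2-TZVP//B3LYP-D3(BJ)/def2-SVP in the gas phase, in electronic energy with zero-point energy, above the separated molecules. Enthalpy is the next kind, and here the step has a 17.2 kcal/mol barrier at ωB97M-V/def2-TZVP//B3LYP-D3(BJ)/def2-SVP in the gas phase, in enthalpy, above the separated molecules. Free energy brings a 32.6 kcal/mol barrier at ωB97M-V/def2-TZVP//B3LYP-D3(BJ)/def2-SVP in the gas phase, in free energy (harmonic, 1 atm), above the separated molecules. The same move can also be followed at the geometry level: at B3LYP-D3(BJ)/def2-SVP in the gas phase, free energy (harmonic, 1 atm) in place of electronic energy raises the barrier, counted from the separated molecules, by 15.7 kcal/mol.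

The soft vibrations can be treated in another way. The treatment after Grimme gives each vibration an entropy between that of a harmonic oscillator and that of a free rotor, the softer the vibration the closer to the rotor, while zero-point energy and enthalpy stay harmonic. With it the step has a 32.0 kcal/mol barrier at ωB97M-V/def2-TZVP//B3LYP-D3(BJ)/def2-SVP in the gas phase, in free energy (low modes after Grimme, 1 atm), above the separated molecules. The other standard state gives a 30.7 kcal/mol barrier at ωB97M-V/def2-TZVP//B3LYP-D3(BJ)/def2-SVP in the gas phase, in free energy (harmonic, 1 M), above the separated molecules, and also a 30.1 kcal/mol barrier at ωB97M-V/def2-TZVP//B3LYP-D3(BJ)/def2-SVP in the gas phase, in free energy (low modes after Grimme, 1 M), above the separated molecules.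

Now the zero itself. The two partners also form a complex, and that minimum is a starting point of its own. From there the step has a 21.8 kcal/mol barrier at ωB97M-V/def2-TZVP//B3LYP-D3(BJ)/def2-SVP in the gas phase, in electronic energy, above the complex of the two partners. Counted from the complex of the two partners the barrier in electronic energy at B3LYP-D3(BJ)/def2-SVP in the gas phase is 6.4 kcal/mol higher than counted from the separated molecules. One caution: in a basis of this size each partner borrows the other's basis functions once the two are close, which lowers the complex and the transition state by a few kcal/mol against the separated molecules (basis-set superposition). The same complex, taken as the zero for free energy, gives a 25.5 kcal/mol barrier at ωB97M-V/def2-TZVP//B3LYP-D3(BJ)/def2-SVP in the gas phase, in free energy (harmonic, 1 atm), above the complex of the two partners, and also a 23.8 kcal/mol barrier at ωB97M-V/def2-TZVP//B3LYP-D3(BJ)/def2-SVP in the gas phase, in free energy (low modes after Grimme, 1 atm), above the complex of the two partners.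

Where does the step lead? The path has a reaction energy of -73.2 kcal/mol at B3LYP-D3(BJ)/def2-SVP in the gas phase, in electronic energy, between the minima at the two ends of the path. The step shows a reaction energy of -77.7 kcal/mol at ωB97M-V/def2-TZVP//B3LYP-D3(BJ)/def2-SVP in the gas phase, in electronic energy, between the minima at the two ends of the path.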